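Question: when `C[C:3]#[N+:2][CH2-:5]` and `C[C:9](C)=[CH:7]C1CC1` combine, which bonds can form, what do the transition states look like, and how high is each barrier?

Both paths start from these same two molecules, and they differ in which carbon meets which. In `[CH2-:5][N+:2]#[C:3]C`, C3 carries a methyl group and is bonded to N2, and N2 is bonded to the methylene end C5. In `C[C:9](C)=[CH:7]C1CC1`, C9 carries two methyl groups and C7 carries a hydrogen and a cyclopropyl ring, with a double bond between them. The methyl-bearing carbon at substituted carbon path joins C3 to C9 and C5 to C7: `C[C:3]#[N+:2][CH2-:5].C[C:9](C)=[CH:7]C1CC1>>C[C:3]1=[N:2][CH2:5][C@@H:7](C2CC2)[C:9]1(C)C`. The methyl-bearing carbon at unsubstituted carbon path joins C3 to C7 and C5 to C9: `C[C:3]#[N+:2][CH2-:5].C[C:9](C)=[CH:7]C1CC1>>C[C:3]1=[N:2][CH2:5][C:9](C)(C)[C@@H:7]1C1CC1`. Each product holds a five-membered ring with one nitrogen atom. In `C[C:3]1=[N:2][CH2:5][C@@H:7](C2CC2)[C:9]1(C)C`, the carbon with the two methyl groups stands next to C3; in `C[C:3]1=[N:2][CH2:5][C:9](C)(C)[C@@H:7]1C1CC1`, the carbon with the cyclopropyl ring stands there. On each path C9-C7 drops to a single bond, and N2-C3 drops from a triple to a double bond.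

What do the two transition states look like? For this analysis, the bond orders are of Wiberg's kind, in the IAO basis and the charges are IAO charges, at B3LYP-D3(BJ)/def2-SVP. The optimised structure that joins C3 to C9 has lengths of 2.40 Å for C3-C9 and 2.51 Å for C5-C7 at the transition state of the methyl-bearing carbon at substituted carbon path. The crossed pairing has lengths of 2.41 Å for C3-C7 and 2.50 Å for C5-C9 at the transition state of the methyl-bearing carbon at unsubstituted carbon path.

How high are the two barriers? For the energies in this answer, the level is ωB97M-V/def2-TZVP//B3LYP-D3(BJ)/def2-SVP in the gas phase, the energies are given in electronic energy and a barrier is counted from the separated molecules, unless something else is named. In the calculation, the barrier in electronic energy above the separated molecules at ωB97M-V/def2-TZVP//B3LYP-D3(BJ)/def2-SVP in the gas phase on the methyl-bearing carbon at unsubstituted carbon path, 10.6 kcal/mol, and that on the methyl-bearing carbon at substituted carbon path, 10.1 kcal/mol, are about the same. How wide is the gap between them? The barrier in electronic energy above the separated molecules at ωB97M-V/def2-TZVP//B3LYP-D3(BJ)/def2-SVP in the gas phase of the methyl-bearing carbon at substituted carbon path and that of the methyl-bearing carbon at unsubstituted carbon path lie 0.5 kcal/mol apart, which counts as about the same. Can one path be named? The methyl-bearing carbon at substituted carbon path and the methyl-bearing carbon at unsubstituted carbon path lie too close to name a winner.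

Now to the transition states themselves, one question at a time. Where on the path do they lie? The transition state is early in both paths. How do the two new bonds compare in progress on each path? C3-C9 and C5-C7 are about equally far along at the transition state of the methyl-bearing carbon at substituted carbon path. Likewise, at the transition state of the methyl-bearing carbon at unsubstituted carbon path, C5-C9 and C3-C7 are about equally far along.

What about the charges? For the atoms of `[CH2-:5][N+:2]#[C:3]C`, the two paths are about the same in the charge on C3 and the charge on C5, all at the transition state. The two carbons of the double bond are the next atoms to look at. The structure that joins C3 to C9 has a charge of 0.02 e on C9 at the transition state of the methyl-bearing carbon at substituted carbon path and a charge of -0.18 e on C7. The crossed pairing has a charge of -0.01 e on C9 at the transition state of the methyl-bearing carbon at unsubstituted carbon path and a charge of -0.16 e on C7.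

And the products? The reaction energy in electronic energy between the separate, relaxed molecules of the two sides at ωB97M-V/def2-TZVP//B3LYP-D3(BJ)/def2-SVP in the gas phase on the methyl-bearing carbon at unsubstituted carbon path, -76.8 kcal/mol, and that on the methyl-bearing carbon at substituted carbon path, -76.5 kcal/mol, are about the same. Beside these stands one other pair of barriers: the barrier in electronic energy above the separated molecules at B3LYP-D3(BJ)/def2-SVP in the gas phase on the methyl-bearing carbon at unsubstituted carbon path, 7.6 kcal/mol, and that on the methyl-bearing carbon at substituted carbon path, 7.3 kcal/mol, are about the same.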